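The first molecule, `[H]/N=[C:1](C)/[N:7]=[N:5]\[H]`, has C1 at its centre. C1 bears a methyl group, is doubly bonded to an imine nitrogen and is singly bonded to N7. N7 is doubly bonded to N5, and N5 holds H5. The second molecule, `NC[C:3]#[CH:6]`, is an alkyne. Its inner carbon C3 bears the aminomethyl group, and its terminal carbon C6 bears a hydrogen.

Which bonds must change to reach `[H]/N=[C:1](\C)[C:3](CN)=[CH2:6]` and `[N:5]#[N:7]`? C3-C1 forms and C6-H5 forms. N5-H5 breaks and C1-N7 breaks. N7-N5 is drawn double in the reactant and triple in the dinitrogen that leaves. C3-C6 is drawn triple in the alkyne and double in the product, where C6 has become a methylene end.

What shape does the saddle point take? The reacting atoms C1, N7, N5, H5, C6 and C3 form a ring of six atoms there. The hydrogen passes across on one side of this ring, and the carbon-carbon bond closes on the other side.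

At which level were the structures found? The saddle point and the minima on both sides were optimised at B3LYP-D3(BJ)/def2-SVP in the gas phase. Each other level is a single point on those structures.

How high is the barrier, and how does the number depend on the level that is named beside it? One convention comes ahead of the numbers: energies are given in electronic energy at B3LYP-D3(BJ)/def2-SVP in the gas phase, unless something else is named, and a barrier is counted from the separated molecules.

For the climb to the six-membered saddle point, with the saddle point and the minima on both sides kept as optimised at B3LYP-D3(BJ)/def2-SVP, the barrier in electronic energy above the separated molecules in the gas phase comes to 24.3 kcal/mol at B3LYP-D3(BJ)/def2-SVP, 35.7 kcal/mol at M06-2X/def2-TZVP and 37.3 kcal/mol at ωB97M-V/def2-TZVP.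

What does each level give for the whole step, from the two reactants to the product and dinitrogen? The geometry's own level yields a -92.8 kcal/mol reaction energy in electronic energy between the separate, relaxed molecules of the two sides at B3LYP-D3(BJ)/def2-SVP in the gas phase. The single points come to a -94.2 kcal/mol reaction energy in electronic energy between the separate, relaxed molecules of the two sides at M06-2X/def2-TZVP//B3LYP-D3(BJ)/def2-SVP in the gas phase. The remaining level returns a -94.3 kcal/mol reaction energy in electronic energy between the separate, relaxed molecules of the two sides at ωB97M-V/def2-TZVP//B3LYP-D3(BJ)/def2-SVP in the gas phase.

How large is each shift of the barrier against the geometry's own level? In electronic energy in the gas phase, the change from B3LYP-D3(BJ)/def2-SVP to M06-2X/def2-TZVP//B3LYP-D3(BJ)/def2-SVP raises the barrier, counted from the separated molecules, by 11.4 kcal/mol. In electronic energy in the gas phase, the change from B3LYP-D3(BJ)/def2-SVP to ωB97M-V/def2-TZVP//B3LYP-D3(BJ)/def2-SVP raises the barrier, counted from the separated molecules, by 13.1 kcal/mol.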